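`N#Cc1cccc(/[C:4](=[CH:6]/[CH:7]=[CH2:9])[CH:3]=[CH2:2])c1>>N#Cc1cccc([C:4]2=[CH:3][CH2:2][CH2:9][CH:7]=[CH:6]2)c1`

`CCC(=O)/[C:4](=[CH:6]/[CH:7]=[CH2:9])[CH:3]=[CH2:2]>>CCC(=O)[C:4]1=[CH:3][CH2:2][CH2:9][CH:7]=[CH:6]1`

The pair shown is made of two reactions of a single class: each time, from left to right as drawn, a 6 pi electrocyclic ring closure.

One change separates the two: the group on C4, a 3-cyanophenyl group in the 3-cyanophenyl member and a propanoyl group in the propanoyl member. Left-hand side, both members: an open chain of six carbons with three double bonds, running C2, C3, C4, C6, C7, C9. Right-hand side, both members: a six-membered ring carrying two double bonds. New on the right: C9-C2 forms, joining the two chain ends, so the ring closes. No connection between atoms is lost; what goes is three double bonds. C3-C2, C6-C4 and C9-C7 each drop to a single bond, and C4-C3 and C7-C6 each rise to a double bond. Now where the group sits: on C4 on both sides, so directly on an atom whose bonds change, with C4-C3 and C6-C4 meeting there. It stays off the new bond, though: C3 lies between C4 and C2. In the 3-cyanophenyl member a ring carbon is what touches C4, and the cyano group stands further off on that ring. In the propanoyl member the carbonyl carbon touches C4, and the ethyl end stands further off.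

One definition serves both members: right-hand side less left-hand side, taken between the reactant and the product, each at its lowest located minimum; the four numbers rest on the structures optimised at B3LYP-D3(BJ)/def2-SVP, on which the harmonic frequencies are computed at the same level; which member has the lower, that is the more negative, reaction energy is said only for differences above 1.0 kcal/mol; only the kind of energy changes; level and medium stay B3LYP-D3(BJ)/def2-SVP and the gas phase; the conditions behind a free energy are an ideal gas at 1 atm for each molecule, and 298.15 K.

The 3-cyanophenyl member's reaction energy in electronic energy amounts to -18.8 kcal/mol, the propanoyl member's to -21.5 kcal/mol; the difference comes to 2.7 kcal/mol, and the lower value belongs to the propanoyl member.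

In free energy, -15.6 kcal/mol is computed as the reaction energy of the 3-cyanophenyl member, -18.3 kcal/mol as that of the propanoyl member; the propanoyl member's reaction energy is the lower of the two, by 2.7 kcal/mol.

Subtracting the 3-cyanophenyl member's reaction energy from the propanoyl member's gives the energy of a formal exchange: the propanoyl member's reaction forwards, the 3-cyanophenyl member's backwards.

The 3-cyanophenyl member's reaction energy shifts by +3.2 kcal/mol between electronic energy and free energy; the propanoyl member's shifts by +3.2 kcal/mol; the difference is -2.7 kcal/mol both times: unchanged to the tenth.

From 97 reactions of this class 146 pairs were formed and counted: the median shift of a reaction energy is 3.2 kcal/mol in size, the median change of a difference 0.2 kcal/mol; eight in ten differences change by 0.7 kcal/mol or less; a lower member can be named in electronic energy in 101 pairs: in free energy the same member is lower in 84, the other in none, and the call is too close in 17; this pair was itself counted for the class.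

Looking ahead to the next pair of this class, take the difference as it stands in electronic energy and use that value in free energy: eight pairs out of ten stay within 0.7 kcal/mol; of the 101 ranked pairs the ranking survives in 84; for a single reaction energy the median shift is 3.2 kcal/mol: at least twice a difference's 0.2 kcal/mol; whether the harmonic treatment is right in itself, these counts do not say.

In this pair the difference is the same to the tenth at both settings, within the rule's 0.7 kcal/mol; the ranking is the same both times: the propanoyl member lies lower in electronic energy and in free energy.

How often such an estimate holds was counted on some computed cases of the class; for further cases it may hold less often.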